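`C[O:6][C@@H:2](C)[CH2:7]O`

The bonds that change here lie in a ring of three atoms: C2, C7 and the hydrogen H2. The starting material is `CO[C@@H](C)CO`, written with its labels as `C[O:6][C@@H:2](C)[CH2:7]O`. C2 is the carbon that carries the methoxy oxygen O6, a methyl group, the hydrogen H2 and the hydroxymethyl carbon C7. The products are `C[C-]=[O+]C` and `CO`.

Reading the two sides against each other gives the list of events. C2-C7 breaks, which cuts the hydroxymethyl group off the skeleton. C2-H2 breaks as well, and C7-H2 forms, so the hydrogen crosses from one carbon to its neighbour and leaves with it as methanol. What stays is drawn with a formal negative charge on C2 and a formal positive charge on O6, with a double bond between them. C2 ends up holding only the methyl group and O6.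

That leaves several questions for the path itself. How high is the climb? Where on the path does the transition state lie? Which of the changing bonds has come further at that point? And where do the atoms and the energy stand at the product end?

Two conventions come in ahead of the numbers: energies are given in electronic energy at B3LYP-D3(BJ)/def2-SVP in the gas phase, unless something else is named, and a barrier is counted from the minimum at the reactant end of the path. In addition, bond orders are Wiberg bond orders in the IAO basis.

Now walk the path from the reactant end. The thing to look at in the three-membered ring is how long the carbon-carbon edge is and where H2 sits between its two carbons. The calculation finds that at 28% of the stretch of the path in which the bonds change the electronic energy at B3LYP-D3(BJ)/def2-SVP in the gas phase is 67.6 kcal/mol above the minimum at the reactant end of the path, with C7-H2 at 1.95 Å (bond order 0.04), C2-H2 at 1.11 Å (0.89), C2-C7 at 2.28 Å (0.69).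

Next comes the top of the path. In the calculation the transition state comes at 45% of the stretch of the path in which the bonds change, and judged by how far the bond changes have come, the transition state is central. For the height, the calculation gives a barrier of 77.8 kcal/mol in electronic energy above the minimum at the reactant end of the path at B3LYP-D3(BJ)/def2-SVP in the gas phase. On the same geometries, the calculation also gives a barrier of 83.7 kcal/mol in electronic energy above the minimum at the reactant end of the path at ωB97M-V/def2-TZVP//B3LYP-D3(BJ)/def2-SVP in the gas phase.

How do the three bonds stand relative to one another at the top? The bond orders show that C2-C7 is further along than C7-H2 at the transition state. Likewise, at the transition state, C2-C7 is further along than C2-H2. As for the overall course, along the path the bonds change in one stage.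

What remains is the product end. There the points of interest are whether the former H2 now belongs to C7, how wide the gap between C2 and C7 is, and where the energy stands for the two fragments lying side by side. According to the calculation, at 98% of the stretch of the path in which the bonds change the electronic energy at B3LYP-D3(BJ)/def2-SVP in the gas phase is 65.6 kcal/mol above the minimum at the reactant end of the path, with C7-H2 at 1.11 Å (bond order 0.90), C2-H2 at 2.06 Å (0.06), C2-C7 at 2.86 Å (0.05).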